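`O=[C:1]=[CH:5]Br.FC(F)(F)c1cccc([CH:6]=[O:7])c1>>O=[C:1]1[C@H:5](Br)[C@@H:6](c2cccc(C(F)(F)F)c2)[O:7]1`

`O=[C:1]=[CH:5]Br.COc1ccccc1[CH:6]=[O:7]>>COc1ccccc1[C@@H:6]1[C@@H:5](Br)[C:1](=O)[O:7]1`

One class holds both reactions shown: taken from left to right as drawn, either one is a [2+2] cycloaddition of a ketene with a carbonyl compound to a beta-lactone.

The 3-(trifluoromethyl)phenyl member and the 2-methoxyphenyl member differ in one group, the aryl ring on C6. In the 3-(trifluoromethyl)phenyl member that ring carries a trifluoromethyl group meta to the ring carbon bonded to C6; in the 2-methoxyphenyl member it carries a methoxy group ortho to that carbon. On the left-hand side of each reaction stand two molecules, bromoketene and an aryl aldehyde. In the ketene, C1 is the central carbon, doubly bonded to its oxygen and to C5, and C5 bears the bromine and a hydrogen. In the aldehyde, C6 is the formyl carbon and O7 its oxygen. On the right-hand side stands one molecule, a beta-lactone with a four-membered ring. The ring runs from C1 through C5, C6 and O7 back to C1, with C1 as the carbonyl carbon. The right-hand side has two bonds that the left-hand side has not: C5-C6 forms between the ketene and the aldehyde, and C1-O7 forms between them as well. The C5-C1 double bond drops to a single bond, and so does the C6-O7 double bond. The aryl ring stands directly on C6 on both sides, and C6 is an atom whose bonds change. The trifluoromethyl group and the methoxy group stand further off, on that ring.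

Only the level changes; the reaction energies stay electronic and in the gas phase; the same structures, those optimised at B3LYP-D3(BJ)/def2-SVP, are used at both levels; a reaction energy is, for both members, the difference between the separate, relaxed molecules of the two sides, left-hand side subtracted from right-hand side; which member has the lower, that is the more negative, reaction energy is said only for differences above 1.0 kcal/mol.

Taken at B3LYP/def2-SVP, the reaction energy is -26.1 kcal/mol in the 3-(trifluoromethyl)phenyl member's case and -27.3 kcal/mol in the 2-methoxyphenyl member's: a difference of 1.2 kcal/mol, and the 2-methoxyphenyl member lies lower.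

For the reaction energy at B3LYP-D3(BJ)/def2-SVP the calculation returns -31.7 kcal/mol for the 3-(trifluoromethyl)phenyl member and -33.6 kcal/mol for the 2-methoxyphenyl member; the difference comes to 1.9 kcal/mol, and the lower value belongs to the 2-methoxyphenyl member.

On paper, the 2-methoxyphenyl member's reaction forwards and the 3-(trifluoromethyl)phenyl member's backwards add up to an exchange, whose energy is the 2-methoxyphenyl member's reaction energy less the 3-(trifluoromethyl)phenyl member's.

Between B3LYP/def2-SVP and B3LYP-D3(BJ)/def2-SVP the shifts in reaction energy are -5.6 kcal/mol for the 3-(trifluoromethyl)phenyl member, -6.3 kcal/mol for the 2-methoxyphenyl member; with its sign, the difference is -1.2 kcal/mol before and -1.9 kcal/mol after the change, 0.7 kcal/mol apart.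

From 357 reactions of this class 461 pairs were formed and counted: signs aside, the median is 5.4 kcal/mol for a reaction energy's shift and 0.9 kcal/mol for a difference's change, and 1.5 kcal/mol bounds the change in eight pairs out of ten; 396 pairs can be ranked at B3LYP/def2-SVP, and at B3LYP-D3(BJ)/def2-SVP the ranking is unchanged in 379, reversed in none and lost, as too close, in 17; this pair was itself counted.

Looking ahead to the next pair of this class, carry the difference at B3LYP/def2-SVP over unchanged; eight times out of ten the difference at B3LYP-D3(BJ)/def2-SVP lies within 1.5 kcal/mol of that; of the 396 ranked pairs the ranking survives in 379; one reaction energy alone shifts by 5.4 kcal/mol in the median, at least double the 0.9 kcal/mol of a difference; whether either level is right in itself, these counts do not say.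

The rule, applied to this pair, misses by 0.7 kcal/mol, within the 1.5 kcal/mol allowed; the ranking is the same both times: the 2-methoxyphenyl member lies lower at B3LYP/def2-SVP and at B3LYP-D3(BJ)/def2-SVP.

How often such an estimate holds was counted on some computed cases of the class; for further cases it may hold less often.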